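The forecaster had before it only the two drawn structures, the reactant `CCn1cn[cH:3][cH:8]1` and the product `CCN1C=[N+]=[C-:3][CH2:8]1`, together with the bonds that change and the method to be used. It had no energy, no distance and no frequency from the calculation. What the drawings show can be read by anyone. The reactant is a five-membered ring with two nitrogen atoms, one of which carries an ethyl group. C3 and C8 are neighbouring ring carbons, C3 next to the unsubstituted nitrogen and C8 next to the ethyl-bearing one. H3 starts on C3. In the product the C3-H3 bond breaks and the C8-H3 bond forms. C8 then carries two hydrogens, and C3 is drawn with a formal negative charge beside a nitrogen with a formal positive charge. The three reacting atoms form a three-membered ring at the transition state.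

From these drawings the forecaster reasoned that the hydrogen would have to cross the bond between the two carbons through a bridged arrangement, bonded partly to both. The forecaster judged that the product would be badly destabilized, because the ring would give up its cyclic delocalization and C3 would be left as a carbene-like centre. It reasoned that the neighbouring nitrogen atom would help that centre somewhat but should not make up for what was given up. The forecaster concluded that the saddle point should therefore come late on the path. The forecaster expected the barrier to exceed the energy of the product by only a small margin, and that is how it would have reached its guess for the height. For the geometry the forecaster expected both partial bonds to the migrating hydrogen to be stretched beyond ordinary bonds to hydrogen, and it thought that the breaking bond would be the longer of the two.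

The geometry comes next. The calculation gives a C3-H3 distance of 1.09 Å at the reactant end of the path, and for the new bond a C8-H3 distance of 1.10 Å at the product end of the path. Between these limits the saddle point shows lengths of 1.25 Å for C8-H3 and 1.41 Å for C3-H3 at the transition state. It is characterized by a single imaginary frequency of 1041i cm-1, and of the stretching of the two forming and breaking bonds in the imaginary mode, C3-H3 makes up 68%. As for the course of the path, the path has a single stage.

How the bonding is distributed over the three-membered ring calls for a convention: by bond order is meant the Wiberg bond order in the IAO basis, by charge the IAO charge, at B3LYP-D3(BJ)/def2-SVP. The calculation gives C8-H3 with a bond order of 0.54 at the transition state and C3-H3 with a bond order of 0.36, while the bond between the two carbons appears as C8-C3 with a bond order of 1.23. In terms of progress, on average the two forming and breaking bonds stand at 62% of their change in bond order. The calculation also gives a synchronicity of 0.96 at the transition state. The charges describe the migrating atom and the carbon it leaves. The calculation assigns H3 with a charge of 0.14 e at the reactant end of the path and H3 with a charge of 0.23 e at the transition state. For the carbon it finds C3 with a charge of -0.09 e at the reactant end of the path and C3 with a charge of -0.23 e at the transition state.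

The energies need their convention as well: barriers are counted from the minimum at the reactant end of the path; unless something else is named they are given in electronic energy, in the gas phase, at M06-2X/def2-TZVP//B3LYP-D3(BJ)/def2-SVP. The calculation gives a reaction energy of 70.5 kcal/mol in electronic energy between the minima at the two ends of the path at M06-2X/def2-TZVP//B3LYP-D3(BJ)/def2-SVP in the gas phase. For the climb to the saddle point it gives a barrier of 80.5 kcal/mol in electronic energy above the minimum at the reactant end of the path at M06-2X/def2-TZVP//B3LYP-D3(BJ)/def2-SVP in the gas phase.

The guesses can now be taken one at a time. On the height: the blind forecast of 75.0 kcal/mol for the barrier in electronic energy above the minimum at the reactant end of the path at M06-2X/def2-TZVP//B3LYP-D3(BJ)/def2-SVP in the gas phase came out 5.5 kcal/mol too low. On the place of the saddle point along the path: the blind forecast that the transition state would be late holds: the saddle point is late. On the forming bond: the blind forecast of 1.30 Å for C8-H3 at the transition state came out 0.05 Å too long, which counts as a hit. On the breaking bond: the forecast of 1.40 Å for C3-H3 came out 0.01 Å too short, which counts as a hit.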